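I start from the bonds in `C/[N:4]=[C:5](\C#N)[N-:1][N+:2]#[C:9]c1ccccc1>>C[n:4]1[c:5](C#N)[n:1][n:2][c:9]1-c1ccccc1`. One bond has to be made: C9-N4. No bond has to be broken. Now I read the atoms along the chain. N4 carries the methyl group and is drawn double to C5. C5 carries the cyano group and is joined to N1, which has the formal negative charge. N1 is joined to N2, which has the formal positive charge. N2 is drawn triple to C9, and C9 carries the phenyl group. So the chain runs from N4 through C5, N1 and N2 to C9, and its two ends are the atoms that meet. The product has a five-membered ring. Its formal charges are gone. C5-N4, N1-C5 and C9-N2 all stand in that ring, each drawn differently from the left side.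

The step drawn here, read from left to right, is a ring closure of an N-imidoyl nitrile imine to a 4H-1,2,4-triazole.

Three questions are open. How high is the saddle point above the reactant? How far does that number move when I change the level on fixed geometries? Where does the step end? I take them in that order.

For the climb, I fix the terms: energies are given in electronic energy at ωB97M-V/def2-TZVP//B3LYP-D3(BJ)/def2-SVP in the gas phase and a barrier is counted from the reactant at its lowest located minimum, unless something else is named. The calculation finds a barrier that comes to 5.2 kcal/mol in electronic energy above the reactant at its lowest located minimum at ωB97M-V/def2-TZVP//B3LYP-D3(BJ)/def2-SVP in the gas phase.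

Next I keep the geometries and change the level. The barrier in electronic energy above the reactant at its lowest located minimum in the gas phase, always with the saddle point and the minima on both sides as optimised at B3LYP-D3(BJ)/def2-SVP, comes to 6.2 kcal/mol at B3LYP-D3(BJ)/def2-SVP, 5.9 kcal/mol at ωB97X-D/6-311+G(d,p), 6.3 kcal/mol at ωB97X-D/def2-SVP, 6.4 kcal/mol at ωB97X-D/def2-TZVP and 5.2 kcal/mol at ωB97M-V/def2-TZVP.

My reference now is the level of the geometries themselves. I swap the functional and keep the basis set. In electronic energy in the gas phase, the change from B3LYP-D3(BJ)/def2-SVP to ωB97X-D/def2-SVP//B3LYP-D3(BJ)/def2-SVP moves the barrier, counted from the reactant at its lowest located minimum, by 0.1 kcal/mol: the two values count as about the same. I keep that functional and change the basis set. In electronic energy in the gas phase, the change from B3LYP-D3(BJ)/def2-SVP to ωB97X-D/def2-TZVP//B3LYP-D3(BJ)/def2-SVP moves the barrier, counted from the reactant at its lowest located minimum, by 0.2 kcal/mol: the two values count as about the same. I try one more basis set with the same functional. In electronic energy in the gas phase, the change from B3LYP-D3(BJ)/def2-SVP to ωB97X-D/6-311+G(d,p)//B3LYP-D3(BJ)/def2-SVP moves the barrier, counted from the reactant at its lowest located minimum, by 0.3 kcal/mol: the two values count as about the same.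

That leaves the end of the path, with the ring closed and the charges gone. I note a -53.0 kcal/mol reaction energy in electronic energy between the minima at the two ends of the path at B3LYP-D3(BJ)/def2-SVP in the gas phase. I close on a -60.2 kcal/mol reaction energy in electronic energy between the minima at the two ends of the path at ωB97M-V/def2-TZVP//B3LYP-D3(BJ)/def2-SVP in the gas phase.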